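`C/[N:6]=[N+:3](\C)[N-:4]C(=O)C(F)(F)F.CS[C:9]#[CH:7]>>CS[C:9]1=[CH:7][N:6](C)[N:3](C)[N:4]1C(=O)C(F)(F)F`

`C/[N:6]=[N+:3](\C)[N-:4]C(=O)C(F)(F)F.C[C:9]#[CH:7]>>C[N:6]1[N:3](C)[N:4](C(=O)C(F)(F)F)[C:9](C)=[CH:7]1`

Each of the two reactions drawn here, read from left to right, is a 1,3-dipolar cycloaddition of an azimine to an alkyne.

Same in the methylthio member and the methyl member: the azimine, a chain of three nitrogens, N6, N3 and N4. N6 carries a methyl group and is drawn double-bonded to N3, which carries a second methyl group and a positive formal charge. N4 holds the negative formal charge and carries the trifluoroacetyl group, joined through its carbonyl carbon. The other partner in each is a terminal alkyne, with C7 bearing one hydrogen and triple-bonded to C9.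

The bond changes are the same in both. N6-C7 forms and N4-C9 forms, which closes the ring; no bond is drawn as breaking. N6-N3 drops to a single bond, and C7-C9 drops to a double bond.

The one difference between the two reactions is the group on C9. The methylthio member has a sulfur atom attached to C9, with a methyl group on that sulfur; the methyl member has a methyl group attached straight to C9. Either way, the group stands directly on an atom that gains a bond.

Products: each is a neutral five-membered ring of N6, N3, N4, C9 and C7, with C7 and C9 joined by the ring's one double bond. N6 and N3 keep their methyl groups, N4 keeps the trifluoroacetyl group, C7 keeps its hydrogen, and C9 keeps the group that differs.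

The two barriers have one kind of zero: the separated molecules; no lower barrier is named where the two lie within 1.0 kcal/mol; each structure is the one optimised in the gas phase, and the solvent model is laid on it by a single point; the barriers are told in electronic energy, all of them at B3LYP-D3(BJ)/def2-SVP.

The methylthio member's barrier stands at 5.6 kcal/mol and the methyl member's at 6.0 kcal/mol in the gas phase: the two lie 0.4 kcal/mol apart, too close to call.

The barriers in a conductor-like polarizable continuum model of toluene are 7.7 kcal/mol for the methylthio member and 9.3 kcal/mol for the methyl member; between the two lies a gap of 1.6 kcal/mol, the methylthio member being the lower.

From the gas phase to the conductor-like model of toluene the methylthio member's barrier moves by +2.1 kcal/mol and the methyl member's by +3.3 kcal/mol; the methyl member's barrier less the methylthio member's makes a gap of +0.4 kcal/mol before the change and of +1.6 kcal/mol after, a move of 1.2 kcal/mol.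

Across 532 counted pairs of 359 reactions in this class, 2.0 kcal/mol is the median size of a barrier's move and 0.6 kcal/mol that of a gap's; eight of ten gaps move by 1.2 kcal/mol or less; of the 355 pairs whose gap is called in the gas phase, the order is kept in the conductor-like model of toluene by 325, turned round by 2 and too close to call for 28; the count holds this pair too.

If a further pair of this class is in question, what the gap is in the gas phase serves as the estimate in the conductor-like model of toluene, and 1.2 kcal/mol is what eight of ten keep within; the barriers themselves move at least twice as far: 2.0 kcal/mol in the median against 0.6 kcal/mol; these numbers are on the change of medium alone, not on how true the continuum model is.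

This pair's own move of the gap, 1.2 kcal/mol, lies within the 1.2 kcal/mol of eight in ten; the order of the two is too close to call in the gas phase and called in the conductor-like model of toluene, with the methylthio member the lower.

How often such an estimate holds was counted on some computed cases of the class; for further cases it may hold less often.

The gas-phase barriers are better taken from ωB97M-V/def2-TZVP, which on the same geometries gives 12.7 kcal/mol for the methylthio member and 12.7 kcal/mol for the methyl member.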